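I read the groups off the drawing: `C[CH:2]=[C:6]=O.FC(F)(F)C=[C:5]=[O:7]>>C[C@@H:2]1[C:6](=O)[O:7]/[C:5]1=C\C(F)(F)F`. C2 carries a methyl group and one hydrogen. C6 is its double-bonded neighbour and holds an oxygen. C5 holds O7 by a double bond. The carbon next to C5 carries the trifluoromethyl group and one hydrogen.

Two bonds must form, C2-C5 and C6-O7. C2-C6 drops to a single bond. C5-O7 drops to a single bond. The product has a four-membered ring. As drawn, from left to right, this step is a [2+2] cycloaddition of two ketenes to a 4-alkylidene beta-lactone (the diketene type).

What should that cost? The forecaster reasoned that the methyl group would push density into C2. It reasoned that the trifluoromethyl group would make C5 a good electrophile. It expected O7 to attack C6 once C2 began to bond. It pictured a polar, zwitterion-like transition state. The forecaster expected a barrier below that of the parent ketene dimerization. It judged that bending two linear cumulenes into a ring would still cost energy.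

And the overall balance? The forecaster reasoned that trading two pi bonds for two sigma bonds would pay strongly. It expected the new lactone carbonyl to add to that gain. It expected the closed ring and the lost cumulene conjugation to eat into that gain. It concluded that the step would run downhill.

Now I fix my terms: unless something else is named, an energy here is an electronic energy at ωB97M-V/def2-TZVP on geometries from B3LYP-D3(BJ)/def2-SVP in the gas phase, and a barrier is counted from the separated molecules. The calculation gives a barrier of 14.2 kcal/mol in electronic energy above the separated molecules at ωB97M-V/def2-TZVP//B3LYP-D3(BJ)/def2-SVP in the gas phase. The blind forecast of 23.0 kcal/mol for the barrier in electronic energy above the separated molecules at ωB97M-V/def2-TZVP//B3LYP-D3(BJ)/def2-SVP in the gas phase was 8.8 kcal/mol too high.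

I go on, one kind of energy at a time. Zero-point energy is the vibrational energy that a molecule keeps even at absolute zero. With that term I write a barrier of 15.8 kcal/mol in electronic energy with zero-point energy above the separated molecules at ωB97M-V/def2-TZVP//B3LYP-D3(BJ)/def2-SVP in the gas phase. Then I write down a barrier of 15.2 kcal/mol in enthalpy above the separated molecules at ωB97M-V/def2-TZVP//B3LYP-D3(BJ)/def2-SVP in the gas phase. Next I note a barrier of 27.3 kcal/mol in free energy (harmonic, 1 atm) above the separated molecules at ωB97M-V/def2-TZVP//B3LYP-D3(BJ)/def2-SVP in the gas phase. The low modes get their own treatment. That gives a barrier of 28.4 kcal/mol in free energy (low modes after Grimme, 1 atm) above the separated molecules at ωB97M-V/def2-TZVP//B3LYP-D3(BJ)/def2-SVP in the gas phase. Now I switch the standard state. I record a barrier of 25.4 kcal/mol in free energy (harmonic, 1 M) above the separated molecules at ωB97M-V/def2-TZVP//B3LYP-D3(BJ)/def2-SVP in the gas phase. Beside it I put a barrier of 26.5 kcal/mol in free energy (low modes after Grimme, 1 M) above the separated molecules at ωB97M-V/def2-TZVP//B3LYP-D3(BJ)/def2-SVP in the gas phase.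

Same geometries, other levels. The barrier in electronic energy above the separated molecules in the gas phase, always with the saddle point and the minima on both sides as optimised at B3LYP-D3(BJ)/def2-SVP, comes to 14.1 kcal/mol at B3LYP-D3(BJ)/def2-SVP, 15.2 kcal/mol at B3LYP-D3(BJ)/def2-TZVP, 14.1 kcal/mol at M06-2X/6-31G(d), 14.1 kcal/mol at ωB97X-D/6-311+G(d,p) and 14.2 kcal/mol at ωB97M-V/def2-TZVP. I measure each against the level of the geometries. Going from B3LYP-D3(BJ)/def2-SVP to B3LYP-D3(BJ)/def2-TZVP//B3LYP-D3(BJ)/def2-SVP, in electronic energy in the gas phase, raises the barrier, counted from the separated molecules, by 1.2 kcal/mol. Going from B3LYP-D3(BJ)/def2-SVP to M06-2X/6-31G(d)//B3LYP-D3(BJ)/def2-SVP, in electronic energy in the gas phase, moves the barrier, counted from the separated molecules, by 0.0 kcal/mol, which counts as about the same. Going from B3LYP-D3(BJ)/def2-SVP to ωB97X-D/6-311+G(d,p)//B3LYP-D3(BJ)/def2-SVP, in electronic energy in the gas phase, moves the barrier, counted from the separated molecules, by 0.0 kcal/mol, which counts as about the same.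

Where does the step lead? I find a -26.8 kcal/mol reaction energy in electronic energy between the minima at the two ends of the path at ωB97M-V/def2-TZVP//B3LYP-D3(BJ)/def2-SVP in the gas phase. Its counterpart is a -25.7 kcal/mol reaction energy in electronic energy between the minima at the two ends of the path at B3LYP-D3(BJ)/def2-SVP in the gas phase. The step also comes with a -29.5 kcal/mol reaction energy in electronic energy between the separate, relaxed molecules of the two sides at ωB97M-V/def2-TZVP//B3LYP-D3(BJ)/def2-SVP in the gas phase. The blind forecast of -24.0 kcal/mol for the reaction energy in electronic energy between the separate, relaxed molecules of the two sides at ωB97M-V/def2-TZVP//B3LYP-D3(BJ)/def2-SVP in the gas phase was 5.5 kcal/mol too high.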